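Bonds to make in `[CH:9]#[N+:4][NH-:6].COC(=O)[C:5](C1CC1)=[O:8]>>COC(=O)[C@:5]1(C2CC2)[NH:6][N:4]=[CH:9][O:8]1`: C9-O8 and N6-C5, and no bond has to break outright. As drawn, from left to right, this step is a 1,3-dipolar cycloaddition of a nitrile imine to a carbonyl group.

The nitrile imine is `[CH:9]#[N+:4][NH-:6]`. Its C9 carries one hydrogen and a triple bond to N4, N4 carries the formal positive charge, and N6, single-bonded to N4, carries one hydrogen and the formal negative charge. The partner, `COC(=O)[C:5](C1CC1)=[O:8]`, is a ketone: its carbonyl carbon C5, double-bonded to O8, carries a cyclopropyl ring and a methyl ester group. The pairing as drawn joins the carbon end of the nitrile imine, C9, to the carbonyl oxygen O8, and its nitrogen end, N6, to the carbonyl carbon C5. O8-C5 drops to a single bond. C9-N4, drawn triple in the nitrile imine, is drawn double in the product.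

The product is `COC(=O)[C@:5]1(C2CC2)[NH:6][N:4]=[CH:9][O:8]1`, with a new five-membered ring made of C5, N6, N4, C9 and O8 and no formal charges. C5 is now a stereocentre bearing O8, N6, the ester group and the cyclopropyl ring, and C9 now bears O8 and its hydrogen.

In this class two molecules meet at the saddle point; its barriers here are measured from the separated molecules, at B3LYP-D3(BJ)/def2-SVP, gas phase, on that level's own geometries and harmonic frequencies. The energy that vibrations keep at absolute zero, the zero-point energy, differs between starting point and saddle point: that difference is added to the electronic barrier. This step's correction, +1.2 kcal/mol, is the barrier with zero-point energy, 3.5 kcal/mol, less the electronic barrier, 2.3 kcal/mol. The median of the corrections over 60 counted steps of this class is +1.3 kcal/mol; between +0.7 kcal/mol and +1.8 kcal/mol lie four of five; the step told here lies inside that range. With 1.3 kcal/mol added, the electronic barrier met the barrier with zero-point energy within 0.6 kcal/mol in at least four of five counted steps; the same serves for a further step of the class. For this step the sum is 3.6 kcal/mol, the computed barrier 3.5 kcal/mol: a gap of 0.1 kcal/mol, inside the margin.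

How often such an estimate holds was counted on some computed cases of the class; for further cases it may hold less often.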